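Question: for the step `C[C@@H]1[C@@H]2C[C@@H]2[CH2:7][O:3]1>>C[C@@H]1[C@@H]2C[C@@H]2[C-:7]=[O+:3]1.[H][H]`, which bonds change, and what does the calculation say of its barrier and of a next step of its class?

C7 is a methylene carbon: it bears H7a and H7b and stands between O3 and a carbon of a cyclopropane ring. O3 is an ether oxygen, and its other neighbour is a ring carbon that carries one hydrogen and a methyl group. The reactant `C[C@H]1[O:3][CH2:7][C@H]2C[C@H]21` is a bicyclic ether: its five-membered ring holds O3, C7, the methyl-bearing carbon and the two carbons shared with the three-membered carbocycle. The skeleton bears no other substituent. Three stereocentres stand in the reactant: the methyl-bearing carbon and the two shared carbons. None of them is a reacting atom, and the product carries all three. The steps of its class are taken from two public data sets and computed anew: those in which the same pattern of bonds between the same elements forms, breaks and changes in order.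

The reacting atoms are C7, O3, H7a and H7b, and both hydrogens leave the same carbon. C7-H7a breaks and C7-H7b breaks, which makes two bonds that break. H7a-H7b forms as the one new bond, and the small product is dihydrogen, `[H][H]`. O3-C7 rises to a double bond. In the organic product `C[C@H]1[O+:3]=[C-:7][C@H]2C[C@H]21`, C7 now bears no hydrogen and a formal negative charge, and O3 bears a formal positive charge. The five-membered ring stays closed, and the cyclopropane ring, the methyl group and the other carbon-oxygen bond of O3 are drawn unchanged on both sides. At the saddle point, C7, H7a and H7b form a ring of three atoms, and O3-C7 lies outside it.

Electronic energies in the gas phase, barriers from the minimum at the reactant end of the path; both levels on geometries from B3LYP-D3(BJ)/def2-SVP. At B3LYP/def2-SVP this step's barrier is 84.8 kcal/mol, at B3LYP-D3(BJ)/def2-SVP 84.1 kcal/mol: a move by -0.7 kcal/mol. Its class, 75 steps computed alike, has a median of -0.7 kcal/mol for that change, with eight of ten from -0.9 kcal/mol to -0.5 kcal/mol: this step lies inside that span. The barrier at B3LYP/def2-SVP with the class's median added came within 0.2 kcal/mol of the barrier at B3LYP-D3(BJ)/def2-SVP in eight of ten or more of these steps: allow for as much on a next step of the class. On this step itself 84.8 kcal/mol with the median added gives 84.1 kcal/mol, 0.0 kcal/mol from the 84.1 kcal/mol at B3LYP-D3(BJ)/def2-SVP: within that allowance; taken as it is, the barrier at B3LYP/def2-SVP misses that at B3LYP-D3(BJ)/def2-SVP by 0.7 kcal/mol; this step is one of the 75 steps counted.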